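`CC(=O)c1ccc[c:4]([N+:2]#[C-:7])c1`

Which bonds have to change? C4-C7 has to form and C4-N2 has to break, and those two are the whole list. In `[C-:7]#[N+:2][c:4]1cccc(C(C)=O)c1` the ring carbon C4 carries N2, which bears the formal positive charge, and N2 is triple-bonded to C7, which bears the formal negative charge. In `CC(=O)c1ccc[c:4]([C:7]#[N:2])c1` C4 carries C7, C7 is triple-bonded to N2, and the formal charges are gone. The acetyl group and the six-membered ring stand as drawn on both sides of the arrow. The step drawn here, read from left to right, is a rearrangement of an isocyanide to a nitrile.

What has to be known about such a step, and on what structures? The saddle point and the minima on both sides were optimised at B3LYP-D3(BJ)/def2-SVP, and every other level here is a single point on those geometries. Two questions are open. How far does the barrier differ when the level is exchanged and the structures stay as they are? And what is the barrier at each level?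

Before any number enters, its terms have to be plain: unless something else is named, an energy here is an electronic energy at B3LYP-D3(BJ)/def2-SVP in the gas phase, and a barrier is counted from the reactant at its lowest located minimum.

The differences come ahead of the barriers themselves, one level at a time. In electronic energy in the gas phase, the change from B3LYP-D3(BJ)/def2-SVP to B3LYP/6-31G(d)//B3LYP-D3(BJ)/def2-SVP lowers the barrier, counted from the reactant at its lowest located minimum, by 3.4 kcal/mol. What does the next single point do? In electronic energy in the gas phase, the change from B3LYP-D3(BJ)/def2-SVP to PBE0-D3(BJ)/def2-TZVP//B3LYP-D3(BJ)/def2-SVP lowers the barrier, counted from the reactant at its lowest located minimum, by 4.3 kcal/mol. And the last of the three? In electronic energy in the gas phase, the change from B3LYP-D3(BJ)/def2-SVP to ωB97X-D/def2-SVP//B3LYP-D3(BJ)/def2-SVP moves the barrier, counted from the reactant at its lowest located minimum, by 0.1 kcal/mol, which counts as about the same.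

A difference tells nothing of where a barrier stands, so a careful reader still asks for the values themselves, each with its level beside it. On the geometries optimised at B3LYP-D3(BJ)/def2-SVP, the saddle point's and those of the minima on both sides, the barrier in electronic energy above the reactant at its lowest located minimum in the gas phase comes to 42.1 kcal/mol at B3LYP-D3(BJ)/def2-SVP, 38.7 kcal/mol at B3LYP/6-31G(d), 37.8 kcal/mol at PBE0-D3(BJ)/def2-TZVP and 42.0 kcal/mol at ωB97X-D/def2-SVP.

One more question belongs to the two end points, `[C-]#[N+]c1cccc(C(C)=O)c1` and `CC(=O)c1cccc(C#N)c1`, with the saddle point left aside: what separates them at each level? The calculation arrives at a reaction energy of -19.2 kcal/mol in electronic energy between the separate, relaxed molecules of the two sides at B3LYP-D3(BJ)/def2-SVP in the gas phase. Beside it stands a reaction energy of -21.5 kcal/mol in electronic energy between the separate, relaxed molecules of the two sides at B3LYP/6-31G(d)//B3LYP-D3(BJ)/def2-SVP in the gas phase. Next comes a reaction energy of -21.1 kcal/mol in electronic energy between the separate, relaxed molecules of the two sides at PBE0-D3(BJ)/def2-TZVP//B3LYP-D3(BJ)/def2-SVP in the gas phase. The remaining single point brings a reaction energy of -18.9 kcal/mol in electronic energy between the separate, relaxed molecules of the two sides at ωB97X-D/def2-SVP//B3LYP-D3(BJ)/def2-SVP in the gas phase.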